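Two bonds have to be made in `C/[CH:5]=[CH:4]/[CH:6]=[CH2:1].CCC[CH:3]=[O:9]>>CCC[C@H:3]1[C@@H:5](C)[CH:4]=[CH:6][CH2:1][O:9]1`: C5-C3 and C1-O9. On the diene, C5-C4 drops to a single bond, C6-C1 drops to a single bond and C4-C6 rises to a double bond. In the aldehyde, C3-O9 drops to a single bond. The product carries a six-membered ring holding O9, with the methyl group on C5 and the propyl group on C3. As drawn, from left to right, this step is a hetero-Diels-Alder reaction of a diene with a heterodienophile.

The saddle point of this step and the minima on both sides were optimised at B3LYP-D3(BJ)/def2-SVP in gas phase. At that saddle point the reacting atoms form a ring of six atoms, and its shape is endo, with propyl as the reference group. Every other level discussed here is a single point on those geometries, and what follows concerns this one saddle point. Two questions are open. How high does each level place the saddle point, and how far do the values stand from the one at the geometry's own level?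

Here the level is B3LYP-D3(BJ)/def2-SVP in the gas phase, energies are told in electronic energy and a barrier is measured from the separated molecules, save where something else is named. From the optimised structures the calculation yields a 22.8 kcal/mol barrier at B3LYP-D3(BJ)/def2-SVP in the gas phase, in electronic energy, above the separated molecules. The first single point returns a 21.9 kcal/mol barrier at B3LYP-D3(BJ)/6-31G(d)//B3LYP-D3(BJ)/def2-SVP in the gas phase, in electronic energy, above the separated molecules. The second single point, with another functional and another basis set, comes to a 26.1 kcal/mol barrier at M06-2X/6-311+G(d,p)//B3LYP-D3(BJ)/def2-SVP in the gas phase, in electronic energy, above the separated molecules.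

Now the energy of the reaction itself, for the same three levels. The geometry's own level gives a -23.4 kcal/mol reaction energy at B3LYP-D3(BJ)/def2-SVP in the gas phase, in electronic energy, between the separate, relaxed molecules of the two sides. The first single point returns a -23.3 kcal/mol reaction energy at B3LYP-D3(BJ)/6-31G(d)//B3LYP-D3(BJ)/def2-SVP in the gas phase, in electronic energy, between the separate, relaxed molecules of the two sides. The second comes to a -25.9 kcal/mol reaction energy at M06-2X/6-311+G(d,p)//B3LYP-D3(BJ)/def2-SVP in the gas phase, in electronic energy, between the separate, relaxed molecules of the two sides.

That leaves the shifts in the barrier against the geometry's own level, taken in the same sequence. Going from B3LYP-D3(BJ)/def2-SVP to B3LYP-D3(BJ)/6-31G(d)//B3LYP-D3(BJ)/def2-SVP, in electronic energy in the gas phase, moves the barrier, counted from the separated molecules, by 0.9 kcal/mol: the two values count as about the same. Going from B3LYP-D3(BJ)/def2-SVP to M06-2X/6-311+G(d,p)//B3LYP-D3(BJ)/def2-SVP, in electronic energy in the gas phase, raises the barrier, counted from the separated molecules, by 3.3 kcal/mol.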